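Which bonds have to be made and broken in `C=C/[CH:6]=[N+:7](/C)[O-:4].C/[CH:2]=[N:9]/C>>C=C[C@@H:6]1[N:7](C)[O:4][C@@H:2](C)[N:9]1C`, and how far does its computed barrier shift between two continuum models?

The step drawn here, read from left to right, is a 1,3-dipolar cycloaddition of a nitrone to an imine.

Two bonds have to be made. C6-N9 forms between the nitrone carbon and the imine nitrogen, and O4-C2 forms between the nitrone oxygen and the imine carbon. No atom has to be parted from its neighbour: C6-N7 drops to a single bond, and N9-C2 drops to a single bond.

In the nitrone `C=C/[CH:6]=[N+:7](/C)[O-:4]`, C6 carries a hydrogen and a vinyl group and is double-bonded to N7; N7 carries a methyl group and the formal positive charge, and O4 carries the formal negative charge. In the imine `C/[CH:2]=[N:9]/C`, C2 carries a hydrogen and a methyl group, and N9 carries a methyl group. The product `C=C[C@@H:6]1[N:7](C)[O:4][C@@H:2](C)[N:9]1C` is a five-membered ring of C6, N7, O4, C2 and N9 with no formal charges, and C6 and C2 are its two stereocentres. The transition state of this step is endo, with the methyl group on C2 pointing to the side of N7.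

Every barrier here is an electronic energy at B3LYP-D3(BJ)/def2-SVP; each barrier stands above the separated molecules; nothing was optimised in a solvent model: the gas-phase geometries are kept, and the energy in such a model is computed on them as they are.

For this step the calculation gives a barrier of 22.0 kcal/mol in a conductor-like polarizable continuum model of acetonitrile and of 21.2 kcal/mol in the SMD (solvation model based on density) continuum model of acetonitrile; the shift with the change of model is -0.8 kcal/mol.

With 65 steps of this class counted, the median shift of the barrier is -1.1 kcal/mol; eight of ten lie between -1.7 kcal/mol and -0.6 kcal/mol; this step, itself counted, lies within that span.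

With a further step of the class in view, the barrier in the SMD model of acetonitrile is estimated as the one in the conductor-like model of acetonitrile less 1.1 kcal/mol, in most cases within 0.6 kcal/mol (so far does the span reach from its median); the margin tells how well the one model's barrier can stand in for the other's, nothing on either model's accuracy; more than half of the median shift is margin here (0.6 kcal/mol of 1.1 kcal/mol): the direction carries to a further step, the size much less so.

Taking this step as the case, 22.0 kcal/mol less 1.1 kcal/mol is 20.9 kcal/mol; in the SMD model of acetonitrile the calculation finds 21.2 kcal/mol, a distance of 0.3 kcal/mol, inside the margin; the barrier in the conductor-like model of acetonitrile, left as it is, lies 0.8 kcal/mol from the value computed in the SMD model of acetonitrile.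

How often such an estimate holds was counted on some computed cases of the class; for further cases it may hold less often.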